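Start with the drawing: `C[C:5]#[N+:6][CH2-:9].C[C:1](C=O)=[CH2:4]>>C[C:5]1=[N:6][CH2:9][CH2:4][C@:1]1(C)C=O`. In the formyl member C1 carries a methyl group and a formyl group, while C4 is a bare methylene end. On the other partner, `[CH2-:9][N+:6]#[C:5]C`, C5 carries a methyl group, N6 bears the positive charge, and C9 is a methylene end with the negative charge. Two bonds form, C5-C1 and C9-C4, while C1-C4 drops to a single bond and C5-N6 drops from a triple to a double bond. Each product is a five-membered ring with one nitrogen in it. The second member has the same partner and a different alkene, `[CH2:4]=[C:1](C)COC`. Its methoxymethyl group replaces the formyl group on C1. The one change therefore sits directly on an atom that gains a bond.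

The forecaster pictured the partner with C5 and C9 as an electron-rich dipole. It reasoned that the barrier would depend on how well the alkene accepts electron density. The forecaster argued that the conjugated formyl group would pull density out of the double bond. The ether oxygen was thought to be cut off from the double bond by a saturated carbon. The forecaster expected the formyl member to have the lower barrier and guessed a value for the gap between the two.

The level is ωB97M-V/def2-TZVP//B3LYP-D3(BJ)/def2-SVP in the gas phase, the energies are given in electronic energy and a barrier is counted from the separated molecules, unless something else is named. The blind forecast that the formyl member would have the lower barrier holds: the barrier in electronic energy above the separated molecules at ωB97M-V/def2-TZVP//B3LYP-D3(BJ)/def2-SVP in the gas phase for the formyl member, -0.3 kcal/mol, is lower than that for the methoxymethyl member, 7.3 kcal/mol. On the size of the gap, the blind forecast of 6.0 kcal/mol for the gap by which the formyl member would lie below the other, both barriers taken in electronic energy above the separated molecules at ωB97M-V/def2-TZVP//B3LYP-D3(BJ)/def2-SVP in the gas phase, came out 1.6 kcal/mol too small, which counts as a hit. Put as a step from one group on C1 to the other, the barrier in electronic energy above the separated molecules at ωB97M-V/def2-TZVP//B3LYP-D3(BJ)/def2-SVP in the gas phase of the methoxymethyl member lies 7.6 kcal/mol above that of the formyl member.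

Now the transition states. The bond orders are of Wiberg's kind, in the IAO basis and the charges are IAO charges, at B3LYP-D3(BJ)/def2-SVP. The varied group stands on C1. The next bond to ask about is C5-C1: C5-C1 at the transition state of the methoxymethyl member, 2.43 Å, is shorter than that bond at the transition state of the formyl member, 2.60 Å. At the other end of the alkene stands C9-C4: C9-C4 at the transition state of the methoxymethyl member, 2.49 Å, is longer than that bond at the transition state of the formyl member, 2.44 Å. Within the formyl member, C9-C4 at the transition state of the formyl member, 2.44 Å, is shorter than C5-C1, 2.60 Å. Within the methoxymethyl member, C5-C1 at the transition state of the methoxymethyl member, 2.43 Å, is shorter than C9-C4, 2.49 Å, and at the transition state of the methoxymethyl member, C9-C4 and C5-C1 are about equally far along. For the pair, the transition state is early in both members.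

Where does each step end? Here the reaction energy in electronic energy between the separate, relaxed molecules of the two sides at ωB97M-V/def2-TZVP//B3LYP-D3(BJ)/def2-SVP in the gas phase for the methoxymethyl member, -77.5 kcal/mol, is lower than that for the formyl member, -73.8 kcal/mol.

Next, the charges on the two alkene carbons. The charge on C1 at the transition state of the formyl member, -0.04 e, is more negative than that at the transition state of the methoxymethyl member, -0.01 e, and the charge on C4 at the transition state of the formyl member, -0.28 e, is more positive than that at the transition state of the methoxymethyl member, -0.33 e. Over on the partner's side, the charge on C5 at the transition state of the methoxymethyl member, 0.05 e, is more negative than that at the transition state of the formyl member, 0.11 e.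

Does the charge on C5 go along with the barrier here?

In this pair the lower barrier in electronic energy above the separated molecules at ωB97M-V/def2-TZVP//B3LYP-D3(BJ)/def2-SVP in the gas phase goes with the more positive charge on C5 at the transition state.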